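Bonds to make and break, by label, all of them in `C[C@@H:4](C(F)(F)F)[CH2:1][N+:6](C)(C)[O-:5]>>C[C:4](C(F)(F)F)=[CH2:1].C[N:6](C)[OH:5]`. As drawn, from left to right, this step is a Cope elimination. H4-O5 has to form, H4-C4 and C1-N6 have to break, and C4-C1 rises to a double bond.

Start with the reactant, `C[C@H:4]([CH2:1][N+:6](C)(C)[O-:5])C(F)(F)F`: one molecule, neutral overall, with two formal charges inside it. N6 carries four bonds, to two methyl groups, to O5 and to C1, and it has the formal plus charge. O5 is bonded to N6 alone and has the formal minus charge. C1 is a methylene carbon between N6 and C4. C4 is the stereocentre as drawn, and its four substituents are a methyl group, a trifluoromethyl group, C1 and H4.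

Note how the reacting atoms connect: the chain runs C4, C1, N6, O5, so the hydrogen on one end of the chain and the oxygen on the other end belong to the same molecule. H4 passes from C4 to O5 within that one molecule, and no second reagent appears on the left side. The two methyl groups on N6, the methyl group on C4 and the trifluoromethyl group come through untouched.

Breaking C1-N6 splits the molecule in two. In `[CH2:1]=[C:4](C)C(F)(F)F` the new double bond joins C4 and C1: C4 bears the methyl and trifluoromethyl groups and is no longer a stereocentre, and C1 is a terminal methylene. In `C[N:6](C)[OH:5]` O5 bears the former H4, N6 bears its two methyl groups and O5, and both formal charges are gone.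

In this class one molecule passes through the saddle point; level, geometries and harmonic frequencies: B3LYP-D3(BJ)/def2-SVP, gas phase; both barriers count from the reactant at its lowest located minimum. Added here is the change in zero-point energy, the energy that a molecule's vibrations keep even at absolute zero. A correction of -4.5 kcal/mol leads from 15.8 kcal/mol in electronic energy to 11.3 kcal/mol with zero-point energy. 63 reactions counted for the class: a median correction of -4.3 kcal/mol, four in five between -4.8 kcal/mol and -3.5 kcal/mol. For a further reaction of the class: its electronic barrier less 4.3 kcal/mol, margin 0.8 kcal/mol: enough in at least four of five counted reactions. Here: 11.5 kcal/mol with the median correction, 11.3 kcal/mol by the calculation: 0.2 kcal/mol apart, inside the margin. B3LYP-D3(BJ)/def2-SVP puts this step's electronic barrier too low: on the same geometries ωB97M-V/def2-TZVP gives 23.5 kcal/mol.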